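On seeing `CC(=O)NN(C)C=O` drawn beside `CN1NC1(C)OC=O`, the forecaster thought of a chain folding into a three-membered ring. The labelled reaction is `C[C:8](N[N:7](C)[CH:9]=O)=[O:3]>>C[C:8]1([O:3][CH:9]=O)N[N:7]1C`. In the reactant N7 carries a methyl group and the formyl carbon C9, and a second nitrogen separates N7 from the acetyl carbon C8, which is double-bonded to O3. In the product N7 is bonded to C8, so a ring of two nitrogens and one carbon closes. The formyl group then sits on O3. Read off the drawn structures, N7-C8 forms, C9-O3 forms, and N7-C9 breaks. C8-O3 drops to a single bond. The reacting atoms N7, C8, O3 and C9 make up a ring of four atoms at the transition state.

The forecaster reasoned that the product should lie well above the reactant in energy. It argued that the small ring would be costly and that both amide units would give up their stabilisation. The forecaster pictured a tight transition structure in which C9 would have to bridge N7 and O3 while N7 approached C8. Overlap at the migrating formyl carbon was expected to be poor, so a very high barrier was expected. The forecaster inferred that a product so much less stable than the reactant should give a transition state resembling the product. It therefore expected a late saddle point. At that point the ring bond from N7 to C8 should already be partly made though still long, and the bond from N7 to C9 should be stretched without being severed.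

The geometry comes first. The saddle point of the calculation shows lengths of 1.50 Å for N7-C8 and 1.80 Å for C9-O3 and 1.65 Å for N7-C9 at the transition state. For reference, the calculation gives N7-C9 measuring 1.38 Å at the reactant end of the path, and the ring bond ends as N7-C8 measuring 1.41 Å at the product end of the path. The saddle point has a single imaginary frequency of 336i cm-1, and of the stretching of the three forming and breaking bonds in the imaginary mode, C9-O3 makes up 75%.

How far has each bond come? For what is meant by the terms, bond orders are Wiberg bond orders in the IAO basis and charges are IAO charges, at B3LYP-D3(BJ)/def2-SVP. By this count N7-C8 has covered 78% of the way to its product bond order at the transition state, while N7-C9 has covered 45% of the way to its product bond order. For the formyl transfer to oxygen, C9-O3 has covered 41% of the way to its product bond order. As for the sequence, along the path N7-C8 changes before C9-O3, and along the path the bonds change in one stage. Over the whole set, on average the three forming and breaking bonds stand at 55% of their change in bond order at the transition state.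

The energies need a convention: unless something else is named, an energy here is an electronic energy at ωB97M-V/def2-TZVP on geometries from B3LYP-D3(BJ)/def2-SVP in the gas phase, and a barrier is counted from the minimum at the reactant end of the path. The climb to the four-membered arrangement comes out as a barrier of 65.4 kcal/mol in electronic energy above the minimum at the reactant end of the path at ωB97M-V/def2-TZVP//B3LYP-D3(BJ)/def2-SVP in the gas phase. For the ring product the calculation gives a reaction energy of 32.3 kcal/mol in electronic energy between the minima at the two ends of the path at ωB97M-V/def2-TZVP//B3LYP-D3(BJ)/def2-SVP in the gas phase.

The verdicts can now be taken item by item. On the height of the climb: the blind forecast of 60.0 kcal/mol for the barrier in electronic energy above the minimum at the reactant end of the path at ωB97M-V/def2-TZVP//B3LYP-D3(BJ)/def2-SVP in the gas phase came out 5.4 kcal/mol too low. On the ring-closing bond: the blind forecast of 1.95 Å for N7-C8 at the transition state came out 0.45 Å too long. On the bond to the departing formyl carbon: the forecast of 1.85 Å for N7-C9 came out 0.20 Å too long. On the place of the saddle point along the path: the blind forecast that the transition state would be late does not hold: the saddle point is central.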